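Study notes, one fork. All four paths start from the same two molecules, the diene `C=CC(=C)OC` and the amide `C=CC(N)=O`. With labels they read `CO[C:5]([CH:7]=[CH2:6])=[CH2:4]` and `NC(=O)[CH:1]=[CH2:3]`. The methoxy group stands on C5, C4 and C6 are the two open ends of the diene, and C7 is the carbon between C6 and C5. The amide group stands on C1, and C3 is the methylene end.

The paths part over which end meets which. On the meta paths C6-C3 and C4-C1 form: `CO[C:5]([CH:7]=[CH2:6])=[CH2:4].NC(=O)[CH:1]=[CH2:3]>>CO[C:5]1=[CH:7][CH2:6][CH2:3][C@H:1](C(N)=O)[CH2:4]1`, with the product `CO[C:5]1=[CH:7][CH2:6][CH2:3][C@H:1](C(N)=O)[CH2:4]1`. On the para paths C6-C1 and C4-C3 form: `CO[C:5]([CH:7]=[CH2:6])=[CH2:4].NC(=O)[CH:1]=[CH2:3]>>CO[C:5]1=[CH:7][CH2:6][C@H:1](C(N)=O)[CH2:3][CH2:4]1`, with the product `CO[C:5]1=[CH:7][CH2:6][C@H:1](C(N)=O)[CH2:3][CH2:4]1`. Either product holds a ring of six carbons. In both cases C7-C5 rises to a double bond, while C6-C7, C5-C4 and C3-C1 each drop to a single bond. Each pair then splits again by name, exo and endo, and the two members of a pair share one drawn product. The shape at the transition state is common to all four: the reacting atoms form a ring of six atoms, and the amide carbonyl group is s-cis to the reacting C3-C1 double bond.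

Open questions: How high is each barrier? How far have the forming bonds come at each transition state? Which new bond has come further on each para path? Does the meta or para choice separate the barriers, and does the exo or endo name?

Conventions for these notes: barriers are counted from the separated molecules; unless something else is named they are given in electronic energy, in the gas phase, at ωB97M-V/def2-TZVP//B3LYP-D3(BJ)/def2-SVP. Also, the bond orders are of Wiberg's kind, in the IAO basis, at B3LYP-D3(BJ)/def2-SVP.

Start with exo meta. The optimised structure has 2.08 Å for C6-C3 and 2.39 Å for C4-C1 at the transition state of the exo meta path, and the two forming bonds have made 37% of their change in bond order on average. For the energy, the calculation has a barrier on the exo meta path of 20.0 kcal/mol in electronic energy above the separated molecules at ωB97M-V/def2-TZVP//B3LYP-D3(BJ)/def2-SVP in the gas phase.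

Exo para next. Here the geometry shows 2.46 Å for C6-C1 and 2.05 Å for C4-C3 at the transition state of the exo para path, and the two forming bonds have made 37% of their change in bond order on average. This path has a barrier on the exo para path of 18.6 kcal/mol in electronic energy above the separated molecules at ωB97M-V/def2-TZVP//B3LYP-D3(BJ)/def2-SVP in the gas phase.

Then endo meta. The computed structure has 2.15 Å for C6-C3 and 2.42 Å for C4-C1 at the transition state of the endo meta path, and the two forming bonds have made 34% of their change in bond order on average. The path comes to a barrier on the endo meta path of 19.4 kcal/mol in electronic energy above the separated molecules at ωB97M-V/def2-TZVP//B3LYP-D3(BJ)/def2-SVP in the gas phase.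

Last, endo para. Its geometry has 2.58 Å for C6-C1 and 2.08 Å for C4-C3 at the transition state of the endo para path, and the two forming bonds have made 33% of their change in bond order on average. In the calculation this path has a barrier on the endo para path of 17.2 kcal/mol in electronic energy above the separated molecules at ωB97M-V/def2-TZVP//B3LYP-D3(BJ)/def2-SVP in the gas phase.

Side by side now. The lowest barrier in electronic energy above the separated molecules at ωB97M-V/def2-TZVP//B3LYP-D3(BJ)/def2-SVP in the gas phase in the series is 17.2 kcal/mol, on the endo para path. The spread is a range of 2.8 kcal/mol between the lowest and the highest value of the barrier in electronic energy above the separated molecules at ωB97M-V/def2-TZVP//B3LYP-D3(BJ)/def2-SVP in the gas phase in the series. Within the para pair, the endo para path is favoured over the exo para path, of the paths computed. Put as a step between the two, going from the endo para path to the exo para path raises the barrier in electronic energy above the separated molecules at ωB97M-V/def2-TZVP//B3LYP-D3(BJ)/def2-SVP in the gas phase by 1.4 kcal/mol, from 17.2 kcal/mol to 18.6 kcal/mol. Staying with the endo name, going from the endo para path to the endo meta path raises the barrier in electronic energy above the separated molecules at ωB97M-V/def2-TZVP//B3LYP-D3(BJ)/def2-SVP in the gas phase by 2.2 kcal/mol, from 17.2 kcal/mol to 19.4 kcal/mol. A look across the pairs: the barrier in electronic energy above the separated molecules at ωB97M-V/def2-TZVP//B3LYP-D3(BJ)/def2-SVP in the gas phase on the exo para path, 18.6 kcal/mol, and that on the endo meta path, 19.4 kcal/mol, are about the same.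

And the products? In rising order of the reaction energy in electronic energy between the separate, relaxed molecules of the two sides at ωB97M-V/def2-TZVP//B3LYP-D3(BJ)/def2-SVP in the gas phase: the endo meta path, -47.0 kcal/mol, and the exo meta path, -47.0 kcal/mol, and the endo para path, -46.1 kcal/mol, and the exo para path, -46.1 kcal/mol, about the same.

Where do the transition states stand along the path? The transition state is early in all four paths. Which new bond has come further on the para paths? C4-C3 is further along than C6-C1 at the transition state of the endo para path, and at the transition state of the exo para path, C6-C1 is less advanced than C4-C3. How evenly do the two new bonds come along across the four? In rising order of the synchronicity at the transition state: the endo para path, 0.63; the exo para path, 0.72; the exo meta path, 0.81, and the endo meta path, 0.83, about the same.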